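Start with what hangs on the ring in `C/C(c1ccco1)=[C:7]1/[CH2:2][C:9](=O)[O:8]1`. C7 carries the exocyclic double bond to a carbon that bears a methyl group and a furan ring. C7 is also joined to the ring oxygen O8 and to the methylene C2, and C9 is the lactone carbonyl carbon between C2 and O8. The starting lactone is a four-membered ring. The whole step as drawn is `C/C(c1ccco1)=[C:7]1/[CH2:2][C:9](=O)[O:8]1>>CC(c1ccco1)=[C:7]=[O:8].O=[C:9]=[CH2:2]`. As drawn, from left to right, this step is a [2+2] cycloreversion of a 4-alkylidene beta-lactone to two ketenes. C2-C7 breaks and C9-O8 breaks, and C2-C9 rises to a double bond, as does O8-C7.

Before any numbers, what should this cost? The forecaster reasoned that the step gives up two sigma bonds and that opening the small ring would repay part of that bill. The forecaster judged that conjugation with the furan ring would bring a limited net gain, since the reactant would already have it. From these structures one would expect an uphill step overall. The forecaster expected the barrier to stand clearly above that reaction energy, since the bonds would have to reorganise through a partly broken small ring. It reasoned that the furan ring would ease the climb somewhat by helping with charge separation at C7.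

Now the climb itself. Energies are given in electronic energy at ωB97M-V/def2-TZVP//B3LYP-D3(BJ)/def2-SVP in the gas phase, unless something else is named, and a barrier is counted from the reactant at its lowest located minimum. For this saddle point the calculation finds a barrier in electronic energy above the reactant at its lowest located minimum at ωB97M-V/def2-TZVP//B3LYP-D3(BJ)/def2-SVP in the gas phase that comes to 49.8 kcal/mol. The blind forecast of 42.0 kcal/mol for the barrier in electronic energy above the reactant at its lowest located minimum at ωB97M-V/def2-TZVP//B3LYP-D3(BJ)/def2-SVP in the gas phase came out 7.8 kcal/mol too low.

Next, keep the geometries and swap the method. With the saddle point and the minima on both sides kept as optimised at B3LYP-D3(BJ)/def2-SVP, the barrier in electronic energy above the reactant at its lowest located minimum in the gas phase comes to 46.2 kcal/mol at B3LYP-D3(BJ)/def2-SVP, 53.8 kcal/mol at M06-2X/6-31G(d), 48.7 kcal/mol at ωB97X-D/6-311+G(d,p) and 49.8 kcal/mol at ωB97M-V/def2-TZVP. Two of those figures deserve a line each. Set against B3LYP-D3(BJ)/def2-SVP, M06-2X/6-31G(d)//B3LYP-D3(BJ)/def2-SVP raises the barrier, counted from the reactant at its lowest located minimum, by 7.6 kcal/mol, both in electronic energy in the gas phase. Set against B3LYP-D3(BJ)/def2-SVP, ωB97X-D/6-311+G(d,p)//B3LYP-D3(BJ)/def2-SVP raises the barrier, counted from the reactant at its lowest located minimum, by 2.5 kcal/mol, both in electronic energy in the gas phase.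

Last, where does the step lead? The path ends with a reaction energy of 29.3 kcal/mol in electronic energy between the minima at the two ends of the path at ωB97M-V/def2-TZVP//B3LYP-D3(BJ)/def2-SVP in the gas phase. The same path also carries a reaction energy of 28.2 kcal/mol in electronic energy between the minima at the two ends of the path at B3LYP-D3(BJ)/def2-SVP in the gas phase. The two products show a reaction energy of 32.3 kcal/mol in electronic energy between the separate, relaxed molecules of the two sides at ωB97M-V/def2-TZVP//B3LYP-D3(BJ)/def2-SVP in the gas phase. The blind forecast of 21.0 kcal/mol for the reaction energy in electronic energy between the separate, relaxed molecules of the two sides at ωB97M-V/def2-TZVP//B3LYP-D3(BJ)/def2-SVP in the gas phase came out 11.3 kcal/mol too low.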